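`O=[C:6]=[CH:4]Cl.O=[C:3]=[CH:7]C(F)(F)F`

Two substituents mark this case: a chlorine atom on C4 of `O=[C:6]=[CH:4]Cl` and a trifluoromethyl group on C7 of `O=[C:3]=[CH:7]C(F)(F)F`. Each of these two carbons also carries one hydrogen, and each is double-bonded to a carbonyl carbon: C4 to C6 in the chlorinated ketene, C7 to C3 in the other. The reaction with its labels is `O=[C:6]=[CH:4]Cl.O=[C:3]=[CH:7]C(F)(F)F>>O=[C:6]1[C@H:4](Cl)[C:3](=O)[C@H:7]1C(F)(F)F`. The step drawn here, read from left to right, is a [2+2] cycloaddition of two ketenes to a cyclobutane-1,3-dione. Two new bonds form, C4-C3 and C6-C7, while C4-C6 and C7-C3 each drop to a single bond. The ring as drawn has four atoms and alternates between the two kinds of carbon, so each of C4 and C7 ends up bonded to both C6 and C3. The oxygens stay on C6 and C3, and the chlorine and the trifluoromethyl group stay where they were.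

From the structures alone a forecaster expected the two new bonds to form unevenly. It reasoned that the terminal carbon of one ketene should act as the nucleophilic end and attack the central carbon of the other. The second bond was thought to follow only after considerable charge had built up. The trifluoromethyl group should pull electron density strongly from its ketene, and that should make C3 a good electrophile and C7 a poor nucleophile. The forecaster judged that the chlorine would withdraw less, and that C4 should keep enough nucleophilic character to attack. C4-C3 should therefore form first, and C6-C7 should lag behind and close on the descent to the ring. The forecaster expected a path in two stages under a single transition state, with a flatter region in which the second bond would close. It reasoned that the transition state would sit midway in overall progress. The forecaster argued that the groups on both partners should temper the nucleophile and raise the cost, and that the activation of C3 should compensate in part. Its estimate of the barrier was thought to rest on these two opposing effects.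

Some conventions are needed before the path can be followed. Energies are given in electronic energy at B3LYP-D3(BJ)/def2-SVP in the gas phase, unless something else is named, and a barrier is counted from the complex of the two partners. The bond orders are of Wiberg's kind, in the IAO basis and the charges are IAO charges.

Where, then, does the transition state lie? The transition state comes at 33% of the stretch of the path in which the bonds change. In terms of overall progress, the blind forecast that the transition state would be central holds: judged by how far the bond changes have come, the transition state is central.

The two carbon-carbon contacts that become ring bonds are what to inspect at this place: at 33% of the stretch of the path in which the bonds change the electronic energy at B3LYP-D3(BJ)/def2-SVP in the gas phase is 21.2 kcal/mol above the complex of the two partners, with C4-C3 at 1.70 Å (bond order 0.67), C6-C7 at 2.65 Å (0.15). C4-C3 is further along than C6-C7 at the transition state.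

How high is this saddle point? The calculation gives a 21.2 kcal/mol barrier in electronic energy above the complex of the two partners at B3LYP-D3(BJ)/def2-SVP in the gas phase, beside a 23.1 kcal/mol barrier in electronic energy above the complex of the two partners at ωB97M-V/def2-TZVP//B3LYP-D3(BJ)/def2-SVP in the gas phase. The blind forecast of 24.0 kcal/mol for the barrier in electronic energy above the complex of the two partners at B3LYP-D3(BJ)/def2-SVP in the gas phase was 2.8 kcal/mol too high.

The next question concerns each bond on its own course through the stretch: at what point has each one covered the middle of its change? C4-C3 reaches half of its change at 24% of the stretch of the path in which the bonds change, and C6-C7 reaches half of its change at 56% of that stretch. Turning to the sequence of the two bonds: the blind forecast that C4-C3 would change before C6-C7 along the path holds: along the path C6-C7 lags behind C4-C3. As for the form of the path, the forecast that the path would run in two stages does not hold: along the path the bonds change in one stage.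

What remains to inspect is the same pair of contacts close to the end of the stretch, together with the energy there. At 99% of the stretch of the path in which the bonds change the electronic energy at B3LYP-D3(BJ)/def2-SVP in the gas phase is 4.1 kcal/mol below the complex of the two partners, with C4-C3 at 1.54 Å (bond order 0.91), C6-C7 at 1.70 Å (0.82). At 99% of that stretch the path is not yet at its end: the energy there lies 19.8 kcal/mol above the minimum at the product end of the path. The step has a reaction energy of -23.9 kcal/mol in electronic energy between the minima at the two ends of the path at B3LYP-D3(BJ)/def2-SVP in the gas phase.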